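`CC(C)[C:3]([CH2:9][CH2:2][CH:4]=[CH2:7])=[CH2:8]`

One substituent stands on the reacting atoms as drawn: an isopropyl group, bonded through its central carbon to C3. The step runs as `CC(C)[C:3]([CH2:9][CH2:2][CH:4]=[CH2:7])=[CH2:8]>>CC(C)[C:3](=[CH2:9])[CH2:8][CH2:7][CH:4]=[CH2:2]`. With the labels removed, the product has the same constitution as the reactant `C=CCCC(=C)C(C)C`. The step drawn here, read from left to right, is a Cope rearrangement. Read along its chain, the reactant presents the six reacting carbons in the sequence C8, C3, C9, C2, C4, C7. C8 is a methylene end, joined by a double bond to C3. C3 carries the isopropyl group and is joined by a single bond to C9. C9 and C2 are both methylene carbons, linked to each other by the middle bond of the chain. C4 bears one hydrogen, with a single bond to C2 and a double bond to C7, and C7 is the other methylene end. Apart from the isopropyl group, only hydrogens stand on these six carbons. The isopropyl group holds two methyl groups on its central carbon, and neither of them is a reacting atom.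

The two methylene ends of the reactant are the atoms that meet: C7-C8 forms, a new bond between opposite ends of the chain. C2-C9 breaks, so the chain is cut at its middle bond. The double bonds shift in the same step: C4-C2 rises to a double bond, C7-C4 drops to a single bond, C9-C3 rises to a double bond, and C3-C8 drops to a single bond. In the product, C3 still carries the isopropyl group, now with a double bond to C9 and a single bond to C8. C9 and C2 have become the methylene ends, and C8 and C7 are the two inner methylene carbons, joined by the new bond. C4 keeps its one hydrogen. C8 and C9 thus trade places, as do C7 and C2, and the chain is rebuilt with the same constitution. At the saddle point, the reacting atoms form a ring of six atoms in a boat shape.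

Energies are electronic, at B3LYP-D3(BJ)/def2-SVP in the gas phase, counted from the minimum at the reactant end of the path; how far a bond has come means the share made of its change in Wiberg bond order between the path's two ends. The step has a barrier of 38.9 kcal/mol and a reaction energy of -0.1 kcal/mol. The saddle point has C7-C8 at 2.21 Å (bond order 0.41) and C2-C9 at 2.18 Å (bond order 0.43). 49%: so far, on the mean, the two forming and breaking bonds have come at the saddle point; over 509 steps of the class, computed alike, the median is 49%, and the middle eight tenths run from 47% to 53%: this step lies inside that span. Up to a reaction energy of -2.0 kcal/mol, their median, these steps make up the half with the lower reaction energies, with saddle points at a median of 48%; the other half at 50%: in this class the bonds have come less far at the saddle points of the steps with the lower reaction energies; this step is of the half with the higher reaction energies. Beside two other classes computed alike, from the most downhill on, each with its median reaction energy and the median of how far the bonds have come at its saddle points: a 1,3-dipolar cycloaddition of an azimine to an alkyne, 158 steps: -51.5 kcal/mol, 30%; a [2+2] cycloaddition of a ketene with a carbonyl compound to a beta-lactone, 342 steps: -30.7 kcal/mol, 34%; this step's class, 509 steps: -2.0 kcal/mol, 49%.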